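One group is exchanged between the two alkynes. `C#CCc1c(F)c(F)c(F)c(F)c1F` carries a pentafluorophenyl group on its methylene carbon, and `C#CCCC(=O)OC` carries a (methoxycarbonyl)methyl group on the same carbon. The partner, the diazo compound `CC(C)=[N+]=[N-]`, stays the same in both reactions.

Where does that group sit relative to the reacting atoms? The pentafluorophenyl member is drawn here: `C[C:8](C)=[N+:6]=[N-:5].Fc1c(F)c(F)c(C[C:9]#[CH:2])c(F)c1F>>C[C:8]1(C)[N:6]=[N:5][C:9](Cc2c(F)c(F)c(F)c(F)c2F)=[CH:2]1`. Two bonds form, C8-C2 and N5-C9, and a ring of five atoms closes, made up of C8, N6, N5, C9 and C2. The methylene carbon hangs on C9, an atom that receives a new bond. The exchanged group is one atom removed from C9 and is bonded to no reacting atom. Does a change at this distance reach the barrier at all? And does it reach the bonds that are being made?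

How high is the barrier in each member? Energies are given in electronic energy at ωB97M-V/def2-TZVP//B3LYP-D3(BJ)/def2-SVP in the gas phase and a barrier is counted from the separated molecules, unless something else is named. Going from the pentafluorophenyl member to the (methoxycarbonyl)methyl member raises the barrier in electronic energy above the separated molecules at ωB97M-V/def2-TZVP//B3LYP-D3(BJ)/def2-SVP in the gas phase by 1.4 kcal/mol, from 10.5 kcal/mol to 11.9 kcal/mol.

What do the two transition states look like? The bond orders are of Wiberg's kind, in the IAO basis and the charges are IAO charges, at B3LYP-D3(BJ)/def2-SVP. In both members the reacting atoms form a ring of five atoms at the transition state. C9 carries the methylene carbon with the exchanged group. The bond to ask about is N5-C9, then C8-C2, at the other end of the alkyne. How far has each bond come, and what charge sits on C8, N5, C2 and C9? The two members are about the same in the share of its change in bond order that C8-C2 has made, the share of its change in bond order that N5-C9 has made, the charge on C8, the charge on N5, the charge on C2 and the charge on C9, all at the transition state.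

Where on the path do these saddle points stand? The transition state is early in both members.

Where does the step end? Each product holds C9 and C2 in the new ring, with the exchanged group still on the methylene carbon. The reaction energy in electronic energy between the separate, relaxed molecules of the two sides at ωB97M-V/def2-TZVP//B3LYP-D3(BJ)/def2-SVP in the gas phase for the pentafluorophenyl member, -62.1 kcal/mol, and that for the (methoxycarbonyl)methyl member, -61.4 kcal/mol, are about the same.

One question remains: what does the barrier look like with the method that optimised the structures? The barrier in electronic energy above the separated molecules at B3LYP-D3(BJ)/def2-SVP in the gas phase for the pentafluorophenyl member, 7.6 kcal/mol, and that for the (methoxycarbonyl)methyl member, 7.6 kcal/mol, are about the same.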